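`CC[S-:1].C[CH2:4][N+:6](C)(C)C`

S1-C4 has to be made and C4-N6 has to be broken, and the reaction as drawn is `CC[S-:1].C[CH2:4][N+:6](C)(C)C>>CC[S:1][CH2:4]C.C[N:6](C)C`. On the left stand two ions. The ethanethiolate `CC[S-:1]` holds its negative charge on S1, at the end of an ethyl group. The ethyltrimethylammonium ion `C[CH2:4][N+:6](C)(C)C` holds its positive charge on N6, which carries four carbons: three methyl groups and the methylene carbon C4, with its own methyl group attached. On the right stand two neutral molecules. In diethyl sulfide `CC[S:1][CH2:4]C`, S1 is bonded to two ethyl groups, and C4 is the methylene carbon of one of them. Trimethylamine `C[N:6](C)C` keeps N6 with its three methyl groups. So the ethyl group moves from nitrogen to sulfur, and the three methyl groups stay where they are. N6 goes from four carbons to three, and S1 goes from one carbon to two. Every other bond is the same on both sides. The atom to watch is C4, the one carbon that changes partner.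

As drawn, from left to right, this step is a bimolecular nucleophilic substitution at an onium salt by an anion.

Some housekeeping on the figures to come. Energies are given in electronic energy at B3LYP-D3(BJ)/ma-def2-SVP (with p functions on hydrogen) in a conductor-like polarizable continuum model of acetonitrile and a barrier is counted from the complex of the two partners, unless something else is named; the geometries were optimised in that medium too. Bond orders are Wiberg bond orders in the IAO basis and charges are IAO charges. The path has a single stage.

Anyone planning this step wants three things from a calculation: where the transition state lies, the height of the barrier, and how the two ends of the path compare in energy. The bonds to look at along the way are S1-C4 and C4-N6: once 1% of the stretch of the path in which the bonds change lies behind, the electronic energy at B3LYP-D3(BJ)/ma-def2-SVP (with p functions on hydrogen) in a conductor-like polarizable continuum model of acetonitrile has come to 11.9 kcal/mol above the complex of the two partners; S1-C4 measures 2.97 Å (bond order 0.05), C4-N6 measures 1.63 Å (0.84).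

Where does the transition state lie on this stretch?

The transition state is reached at 45% of the stretch of the path in which the bonds change.

How far has the bond change come at that point, judged by bond order?

Early or late is judged here by the bond orders: on average the two forming and breaking bonds have come 49% of their way at the transition state (early under 40%, late over 60%), which makes it central; the place on the way, in per cent of the stretch, is a second measure.

How high is the pass that a chemist has to get the two partners over?

The climb comes out as a barrier of 27.3 kcal/mol at B3LYP-D3(BJ)/ma-def2-SVP (with p functions on hydrogen) in a conductor-like polarizable continuum model of acetonitrile, in electronic energy, above the complex of the two partners. Next to that comes a barrier of 32.2 kcal/mol at ωB97M-V/def2-TZVP//B3LYP-D3(BJ)/ma-def2-SVP (with p functions on hydrogen) in a conductor-like polarizable continuum model of acetonitrile, in electronic energy, above the complex of the two partners.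

Beyond the transition state, S1-C4 and C4-N6 are the bonds to read again: once 77% of the stretch of the path in which the bonds change lies behind, the electronic energy at B3LYP-D3(BJ)/ma-def2-SVP (with p functions on hydrogen) in a conductor-like polarizable continuum model of acetonitrile has come to 18.1 kcal/mol above the complex of the two partners; S1-C4 measures 2.26 Å (bond order 0.79), C4-N6 measures 2.43 Å (0.10).

At 77% of that stretch the path is not yet at its end: the energy there lies 23.8 kcal/mol above the minimum at the product end of the path. The whole step comes out with a -5.7 kcal/mol reaction energy at B3LYP-D3(BJ)/ma-def2-SVP (with p functions on hydrogen) in a conductor-like polarizable continuum model of acetonitrile, in electronic energy, between the minima at the two ends of the path.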